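You asked: what does "the barrier" mean for this step, if one saddle point can carry several numbers?

Let us begin with the drawing: `CC(C)[N-:1]/[N+:6](C)=[N:5]/C.CC(=O)[C:8]#[CH:2]>>CC(=O)[C:8]1=[CH:2][N:5](C)[N:6](C)[N:1]1C(C)C`. N1 bears the isopropyl group and a formal negative charge. N6 bears a methyl group and a formal positive charge, and N5 bears a methyl group. On the alkyne, C8 carries the acetyl group and C2 carries a hydrogen. N5-C2 and N1-C8 are the new bonds, and the ring of the product holds five atoms. N5-N6 drops to a single bond, and the triple bond C2-C8 becomes a double bond.

The step drawn here, read from left to right, is a 1,3-dipolar cycloaddition of an azimine to an alkyne.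

The forecaster reasoned that the azimine should be a strong nucleophile and the acetyl-bearing alkyne a good acceptor. It expected some penalty from bending the linear alkyne and from N1 joining C8 instead of the terminal C2. The forecaster also reasoned that the azimine should be a high-energy species and that two new carbon-nitrogen sigma bonds should outweigh the pi bonds given up.

Now for the numbers. Barriers are counted from the separated molecules; unless something else is named they are given in electronic energy, in the gas phase, at ωB97M-V/def2-TZVP//B3LYP-D3(BJ)/def2-SVP.

The plainest answer is a 9.8 kcal/mol barrier in electronic energy above the separated molecules at ωB97M-V/def2-TZVP//B3LYP-D3(BJ)/def2-SVP in the gas phase. The blind forecast of 12.0 kcal/mol for the barrier in electronic energy above the separated molecules at ωB97M-V/def2-TZVP//B3LYP-D3(BJ)/def2-SVP in the gas phase came out 2.2 kcal/mol too high.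

Zero-point energy is the vibrational energy that a molecule keeps in its lowest state. Including it brings us to an 11.1 kcal/mol barrier in electronic energy with zero-point energy above the separated molecules at ωB97M-V/def2-TZVP//B3LYP-D3(BJ)/def2-SVP in the gas phase. Enthalpy comes next, with a 10.7 kcal/mol barrier in enthalpy above the separated molecules at ωB97M-V/def2-TZVP//B3LYP-D3(BJ)/def2-SVP in the gas phase. Free energy then gives a 23.6 kcal/mol barrier in free energy (harmonic, 1 atm) above the separated molecules at ωB97M-V/def2-TZVP//B3LYP-D3(BJ)/def2-SVP in the gas phase. A different treatment of the low modes leads to a 24.6 kcal/mol barrier in free energy (low modes after Grimme, 1 atm) above the separated molecules at ωB97M-V/def2-TZVP//B3LYP-D3(BJ)/def2-SVP in the gas phase. A change of standard state brings us to a 21.7 kcal/mol barrier in free energy (harmonic, 1 M) above the separated molecules at ωB97M-V/def2-TZVP//B3LYP-D3(BJ)/def2-SVP in the gas phase. With both changes we reach a 22.7 kcal/mol barrier in free energy (low modes after Grimme, 1 M) above the separated molecules at ωB97M-V/def2-TZVP//B3LYP-D3(BJ)/def2-SVP in the gas phase.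

A second choice remains: where the count begins. Counted from the complex of the two partners the barrier in electronic energy at B3LYP-D3(BJ)/def2-SVP in the gas phase is 8.5 kcal/mol higher than counted from the separated molecules. Keep basis-set superposition in mind: with a double-zeta basis, partners that sit close use each other's basis functions, so the complex and the saddle point both come out a few kcal/mol too low relative to the separated molecules. The calculation also has a 16.1 kcal/mol barrier in electronic energy above the complex of the two partners at ωB97M-V/def2-TZVP//B3LYP-D3(BJ)/def2-SVP in the gas phase. The same count in free energy gives a 17.8 kcal/mol barrier in free energy (harmonic, 1 M) above the complex of the two partners at ωB97M-V/def2-TZVP//B3LYP-D3(BJ)/def2-SVP in the gas phase.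

Finally, the step leads to the ring. The step shows a reaction energy in electronic energy between the minima at the two ends of the path at B3LYP-D3(BJ)/def2-SVP in the gas phase that comes to -52.6 kcal/mol. It also has a reaction energy in electronic energy between the minima at the two ends of the path at ωB97M-V/def2-TZVP//B3LYP-D3(BJ)/def2-SVP in the gas phase that comes to -53.1 kcal/mol. It further has a reaction energy in electronic energy between the separate, relaxed molecules of the two sides at ωB97M-V/def2-TZVP//B3LYP-D3(BJ)/def2-SVP in the gas phase that comes to -61.3 kcal/mol. The blind forecast of -58.0 kcal/mol for the reaction energy in electronic energy between the separate, relaxed molecules of the two sides at ωB97M-V/def2-TZVP//B3LYP-D3(BJ)/def2-SVP in the gas phase came out 3.3 kcal/mol too high.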